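The case under discussion is a single step between two small molecules: `COC(=O)C[C:6]#[N+:2][S-:5].C[C:4]#[C:1]c1ncco1>>COC(=O)C[c:6]1[n:2][s:5][c:1](-c2ncco2)[c:4]1C`. On the left, one molecule ends in a chain of three atoms, C6, N2 and S5, with N2 between the two termini. C6 is triply bonded to N2, N2 bears a formal positive charge, and S5 bears a formal negative charge and is bonded to N2 alone. C6 carries a methylene group, and that methylene leads on to a methyl ester group. In the other molecule, C4 and C1 are joined by a triple bond. C4 carries a methyl group, and C1 carries a five-membered ring with one nitrogen and one oxygen, attached through the ring carbon that stands between those two ring atoms.

The product as drawn holds a new five-membered ring. Its members, in order around the ring, are C6, N2, S5, C1 and C4. The groups stay on their atoms: the methylene with the ester group on C6, the methyl group on C4, the other ring on C1. Two bonds form, C6-C4 and S5-C1. The drawing pairs the atoms in this way, so the methyl-bearing carbon ends up bonded to C6 and the ring-bearing carbon to S5. N2 takes part in neither new bond and stands in the ring between C6 and S5. C6-N2 and C4-C1, drawn as triple bonds on the left, are ring bonds on the right.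

The step drawn here, read from left to right, is a 1,3-dipolar cycloaddition of a nitrile sulfide to an alkyne.

Three questions remain open, and the drawing answers none of them. How high is the barrier on the way to this ring? Where along the path does the transition state lie? And do the two new bonds change together or one after the other?

Two conventions apply to the account below. Unless something else is named, an energy here is an electronic energy at B3LYP-D3(BJ)/def2-SVP in the gas phase, and a barrier is counted from the complex of the two partners. Bond orders are Wiberg bond orders in the IAO basis.

The contacts to watch along the path are those between the atoms that end up bonded, C6 with C4 and S5 with C1. 1% into the stretch of the path in which the bonds change, the electronic energy at B3LYP-D3(BJ)/def2-SVP in the gas phase stands at 16.3 kcal/mol above the complex of the two partners; C6-C4 is 2.81 Å long (bond order 0.05), S5-C1 is 2.86 Å long (0.07).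

The top of the climb is the transition state, and the first open question concerns its height. The calculation finds a barrier of 19.1 kcal/mol in electronic energy above the complex of the two partners at B3LYP-D3(BJ)/def2-SVP in the gas phase. Beside it stands a barrier of 20.4 kcal/mol in electronic energy above the complex of the two partners at ωB97M-V/def2-TZVP//B3LYP-D3(BJ)/def2-SVP in the gas phase.

The place of this saddle point on the path comes next. The transition state lies at 24% of the stretch of the path in which the bonds change, and judged by how far the bond changes have come, the transition state is early.

There remains the question of how the two new bonds relate to each other. Along the path the bonds change in one stage. S5-C1 and C6-C4 are about equally far along at the transition state. Over the whole stretch, C6-C4 is half changed at 51% of the stretch of the path in which the bonds change, and S5-C1 is half changed at 52% of that stretch.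

A further point of the path remains to be read, and the things to look at there are again the two contacts and the energy. 75% into the stretch of the path in which the bonds change, the electronic energy at B3LYP-D3(BJ)/def2-SVP in the gas phase stands at 26.4 kcal/mol below the complex of the two partners; C6-C4 is 1.65 Å long (bond order 0.99), S5-C1 is 2.19 Å long (0.85). At 75% of that stretch the path is not yet at its end: the energy there lies 44.3 kcal/mol above the minimum at the product end of the path. The step has a reaction energy of -70.7 kcal/mol in electronic energy between the minima at the two ends of the path at B3LYP-D3(BJ)/def2-SVP in the gas phase. This step's reaction energy is better taken from ωB97M-V/def2-TZVP, which on the same geometries gives -79.5 kcal/mol.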